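For the reaction `COC(=O)C[C:9]#[N+:6][S-:5].CC(C)(C)[C:1]#[CH:7]>>COC(=O)C[c:9]1[n:6][s:5][c:1](C(C)(C)C)[cH:7]1`, how high is the barrier, how long are the two new bonds at the transition state, and where on the path does that transition state lie?

The forecaster could see the structures, the bonds that change, the level and the medium; it could see no number of the calculation. The step drawn here, read from left to right, is a 1,3-dipolar cycloaddition of a nitrile sulfide to an alkyne. Partner A is `COC(=O)C[C:9]#[N+:6][S-:5]`, which bears S5, N6 and C9, and partner B is `[CH:7]#[C:1]C(C)(C)C`, which bears C1 and C7.

Read from the drawing, partner A ends in C9 on one side and in S5 on the other, with N6 between them. C9 also carries a methylene group, and that methylene carries the methyl ester. Partner B has its triple bond between C1 and C7. C1 carries the tert-butyl group and C7 carries a hydrogen. Two bonds form, C9-C7 and S5-C1. The product is drawn with a five-membered ring that holds one sulfur, one nitrogen and three carbons.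

The forecaster reasoned that a short-lived, highly reactive dipole should add readily. It expected a transition state that sits early, with both new bonds still long. The forecaster judged that the help of the tert-butyl group to the filled orbital of the alkyne and the push of that group against the approaching sulfur should roughly cancel. The forecaster expected a barrier typical of a neutral alkyne with this dipole. The forecaster argued that large, soft sulfur with its far-reaching orbital should form an intrinsically long bond. It expected the tert-butyl group on C1 to push the sulfur end further out. It also expected C9 to reach the unsubstituted C7 without hindrance.

The question of height comes first, and it needs energies. The level is ωB97M-V/def2-TZVP//B3LYP-D3(BJ)/def2-SVP in the gas phase and the energies are given in electronic energy, unless something else is named; a barrier is counted from the separated molecules. The frontier orbitals of the separated partners open the account. Partner A has the HOMO of partner A at -5.8 eV at B3LYP-D3(BJ)/def2-SVP and the LUMO of partner A at -0.6 eV at B3LYP-D3(BJ)/def2-SVP. Partner B has the HOMO of partner B at -7.3 eV at B3LYP-D3(BJ)/def2-SVP and the LUMO of partner B at 1.3 eV at B3LYP-D3(BJ)/def2-SVP. The gap from the HOMO of partner A to the LUMO of partner B at B3LYP-D3(BJ)/def2-SVP, 7.2 eV, is larger than the gap from the HOMO of partner B to the LUMO of partner A at B3LYP-D3(BJ)/def2-SVP, 6.7 eV. For the whole step the calculation gives a -89.0 kcal/mol reaction energy in electronic energy between the separate, relaxed molecules of the two sides at ωB97M-V/def2-TZVP//B3LYP-D3(BJ)/def2-SVP in the gas phase. The path runs in one stage. The climb to the saddle point amounts to a barrier of 10.0 kcal/mol in electronic energy above the separated molecules at ωB97M-V/def2-TZVP//B3LYP-D3(BJ)/def2-SVP in the gas phase. The blind forecast of 13.0 kcal/mol for the barrier in electronic energy above the separated molecules at ωB97M-V/def2-TZVP//B3LYP-D3(BJ)/def2-SVP in the gas phase lies 3.0 kcal/mol over the calculated value.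

The second question concerns the geometry of that saddle point, beginning with the new carbon-carbon contact. The optimised structure has a C9-C7 distance of 2.23 Å at the transition state. The forecast of 2.25 Å for C9-C7 is 0.02 Å longer than the calculated value and counts as a hit. The sulfur end of the dipole shows an S5-C1 distance of 3.04 Å, and the forecast of 2.60 Å for S5-C1 is 0.44 Å shorter than the calculated value. The ring at the close of the path has a C9-C7 distance of 1.43 Å at the product end of the path and an S5-C1 distance of 1.74 Å.

The last question is the position of the transition state on the path. By bond order is meant the Wiberg bond order in the IAO basis, by charge the IAO charge, at B3LYP-D3(BJ)/def2-SVP. The two forming contacts show a C9-C7 bond order of 0.25 at the transition state and an S5-C1 bond order of 0.17. The two remaining bonds that change show a C9-N6 bond order of 2.21 and a C7-C1 bond order of 2.63. Counted as progress, C9-C7 stands at 20% of its change in bond order, and S5-C1 stands at 14% of its change in bond order. On average the two forming bonds stand at 17% of their change in bond order, with a synchronicity of 0.83 at the transition state. The blind forecast that the transition state would be early holds: this is an early transition state.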